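`COC(=O)[CH:7]=[N+:2]=[N-:8].CS(=O)(=O)/[N:5]=[CH:3]/C`

Five atoms make up the ring in which the bonds change: C7, N2 and N8 from one partner, N5 and C3 from the other. Take nothing about them on trust and read the drawing: `COC(=O)[CH:7]=[N+:2]=[N-:8].CS(=O)(=O)/[N:5]=[CH:3]/C>>COC(=O)[C@@H:7]1[N:2]=[N:8][N:5](S(C)(=O)=O)[C@@H:3]1C`. The step drawn here, read from left to right, is a 1,3-dipolar cycloaddition of a diazo compound to an imine.

On the left, C7 carries the ester group and one hydrogen and is double-bonded to N2, which bears a formal positive charge; N8, at the end of that chain, bears the formal negative charge. In the second molecule, C3 carries a methyl group and one hydrogen and is double-bonded to N5, and N5 carries the methanesulfonyl group. On the right, neither formal charge remains, C7 and C3 are the two ring carbons, and N2, N8 and N5 are the three ring nitrogens. Two bonds form, C7-C3 and N8-N5, and the ring closes with them. C7-N2 drops to a single bond, and C3-N5 drops to a single bond. N2-N8 is drawn double on both sides.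

What a drawing leaves open are the energies and the sequence of events. For those the ground must be clear. Unless something else is named, an energy here is an electronic energy at B3LYP-D3(BJ)/def2-SVP in the gas phase, and a barrier is counted from the complex of the two partners. The charges are IAO charges and the bond orders are of Wiberg's kind, in the IAO basis.

Do C7-C3 and N8-N5 change together, or one after the other? Along the path C7-C3 changes before N8-N5. Along the path the bonds change in one stage. At what point does C7-C3 reach the midpoint of its change? C7-C3 reaches half of its change at 34% of the stretch of the path in which the bonds change. And N8-N5? N8-N5 reaches half of its change at 63% of that stretch.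

Where does the transition state lie? The transition state comes at 36% of that stretch. Inspect C7-C3 and N8-N5 there: at 36% of the stretch of the path in which the bonds change the electronic energy at B3LYP-D3(BJ)/def2-SVP in the gas phase is 20.9 kcal/mol above the complex of the two partners, with C7-C3 at 1.93 Å (bond order 0.53), N8-N5 at 2.39 Å (0.23). Which of the two new bonds has come further at that point? C7-C3 is further along than N8-N5 at the transition state. And is that transition state early or late? Judged by how far the bond changes have come at the transition state, 38% on average (under 40% early, over 60% late), the transition state is early; the per cent of the stretch says where it lies on the way, which is another measure.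

How high is the climb to it, and what does a second method say? The calculation gives a barrier in electronic energy above the complex of the two partners at B3LYP-D3(BJ)/def2-SVP in the gas phase that comes to 20.9 kcal/mol. Beside it stands a barrier in electronic energy above the complex of the two partners at ωB97M-V/def2-TZVP//B3LYP-D3(BJ)/def2-SVP in the gas phase that comes to 20.3 kcal/mol.

What of N8-N5 past that point, and of C7-C3? At 98% of the stretch of the path in which the bonds change the electronic energy at B3LYP-D3(BJ)/def2-SVP in the gas phase is 2.8 kcal/mol above the complex of the two partners, with C7-C3 at 1.54 Å (bond order 0.96), N8-N5 at 1.47 Å (0.98). At 98% of that stretch the path is not yet at its end: the energy there lies 5.6 kcal/mol above the minimum at the product end of the path. The whole step comes with a -2.8 kcal/mol reaction energy in electronic energy between the minima at the two ends of the path at B3LYP-D3(BJ)/def2-SVP in the gas phase.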